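What does the drawing tell me about this carbene and this silane, bond by bond?

Let us read it side by side, starting with what sits on the reacting atoms. On the left stand two molecules. The carbene `[Cl:3][C:7][Cl:6]` has two chlorine atoms, Cl3 and Cl6, on its carbon C7, which carries no hydrogen. The silane `C[SiH:9](C)C` has three methyl groups and one hydrogen, H9, on its silicon Si9. On the right stands one molecule, `C[Si:9](C)(C)[C@H:7]([Cl:3])[Cl:6]`, in which a dichloromethyl group is attached to a trimethylsilyl group.

The step drawn here, read from left to right, is an insertion of a singlet carbene into the Si-H bond of a hydrosilane.

Two bonds are new on the product side, and both are at C7: C7-Si9 forms, joining the carbene carbon to silicon, and C7-H9 forms, placing the hydrogen on that same carbon. One bond is gone: Si9-H9 breaks. Si9 has four bonds on each side, the fourth being to C7 on the right. C7 has two bonds on the left and four on the right.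

Everything here is at B3LYP-D3(BJ)/def2-SVP in the gas phase, the geometries and harmonic frequencies too; the class is one in which two molecules become one; a reaction energy here is the product side's energy less the reactant side's, taken between the separate, relaxed molecules of the two sides; each species counts as an ideal gas at 1 atm, 298.15 K. The correction of this step is +15.9 kcal/mol: its reaction energy is -85.7 kcal/mol in electronic energy and -69.8 kcal/mol in free energy. +11.6 kcal/mol is the entropy term by itself: two freely moving molecules have become one, which trades translation and rotation for vibration; zero-point energy and thermal enthalpy make up the other +4.3 kcal/mol of the correction. Taking every class together, over 22,021 computed steps in which two molecules become one, none larger than 28 non-hydrogen atoms, the corrections have their median at +18.1 kcal/mol; +16.1 kcal/mol to +19.7 kcal/mol holds four in five; where no class is known, add 18.1 kcal/mol to the electronic reaction energy and keep a margin of 2.0 kcal/mol. The margin is too narrow for some kinds of joining, though, whose correction is only about 15 kcal/mol. Narrowed to this class (39 counted steps) the median correction is +16.8 kcal/mol and four in five fall between +15.1 kcal/mol and +18.3 kcal/mol; the step told here stands inside that range. For a further step of the class: add 16.8 kcal/mol to its electronic reaction energy to obtain the one in free energy; margin 1.7 kcal/mol, as far as that range reaches from the median; neither margin says how accurate a reaction energy is at this level: each measures the spread of the correction. For this step the count of molecules alone leads to -67.6 kcal/mol, the calculation to -69.8 kcal/mol: a gap of 2.2 kcal/mol, outside the count's margin of 2.0 kcal/mol. The class's rule yields -85.7 kcal/mol plus 16.8 kcal/mol, that is -68.9 kcal/mol, and leaves 0.9 kcal/mol to the computed -69.8 kcal/mol: inside the class's margin of 1.7 kcal/mol; on this step the class's rule is the closer of the two.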